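Take this drawing with nothing but the structures in front of you, class: `O=[N+]([O-])[C:2]1=[C:6](C(F)(F)F)[C@@H:5]2[CH:11]=[CH:10][C@@:1]1(Cl)[CH2:8][CH2:4]2>>O=[N+]([O-])[c:2]1[c:1](Cl)[cH:10][cH:11][cH:5][c:6]1C(F)(F)F.[CH2:4]=[CH2:8]`.

The forecaster thought at once of the benzene ring that would come out of this. What can you read off the drawing yourself? The six-membered ring runs through C1, C2, C6, C5, C11 and C10, and it holds two drawn double bonds, C6-C2 and C10-C11. C2 carries the nitro group and C6 the trifluoromethyl group. The two bridgeheads are C1, which carries chlorine, and C5, which carries one hydrogen. A two-carbon bridge of C8 and C4 ties them together through C1-C8 and C5-C4. Those two bonds break, and C4-C8 rises to a double bond. What stays is the arene `O=[N+]([O-])c1c(Cl)cccc1C(F)(F)F`, and what leaves is `C=C`.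

As drawn, from left to right, this step is a retro-Diels-Alder loss of an alkene from a bicyclooctadiene to an arene.

So what does a mind do with this? The forecaster reasoned that the gain of the benzene ring should make the step strongly exothermic. It concluded that the transition state should be early, with both breaking bonds still short of full separation. How high should the climb be? The forecaster argued that the flattening ring should ease the groups around the chlorinated bridgehead, and that the strongly withdrawing groups should pull the barrier down as well. Which bond should give way further? The forecaster reasoned that the chlorine on C1 and conjugation toward the nitro-bearing C2 should ease a developing radical or partial charge at C1, though it was mistaken about C2: conjugation spreads such a radical or charge onto C6 and C11, not onto C2 or its nitro group. It expected C1-C8 to be stretched further than C5-C4.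

Now you turn to the calculation, and you need its ground rules. What follows is electronic energy at ωB97M-V/def2-TZVP on geometries from B3LYP-D3(BJ)/def2-SVP in the gas phase, with each barrier counted from the minimum at the reactant end of the path, wherever nothing else is named. Does the surrounding medium move the barrier? At B3LYP-D3(BJ)/def2-SVP, in electronic energy, the SMD (solvation model based on density) continuum model of acetonitrile in place of the gas phase moves the barrier, counted from the reactant at its lowest located minimum, by 0.4 kcal/mol: the two values count as about the same. At B3LYP-D3(BJ)/def2-SVP, in electronic energy, the SMD (solvation model based on density) continuum model of toluene in place of the gas phase moves the barrier, counted from the reactant at its lowest located minimum, by 0.7 kcal/mol: the two values count as about the same.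

Now the height itself. Level after level on the same structures (the saddle point and the minima on both sides, from B3LYP-D3(BJ)/def2-SVP), the barrier in electronic energy above the minimum at the reactant end of the path in the gas phase reads 29.4 kcal/mol at B3LYP-D3(BJ)/def2-SVP, 31.0 kcal/mol at B3LYP/6-31G(d), 34.9 kcal/mol at M06-2X/6-31G(d), 34.2 kcal/mol at PBE0-D3(BJ)/def2-TZVP and 36.8 kcal/mol at ωB97M-V/def2-TZVP. The blind forecast of 28.0 kcal/mol for the barrier in electronic energy above the minimum at the reactant end of the path at ωB97M-V/def2-TZVP//B3LYP-D3(BJ)/def2-SVP in the gas phase turned out 8.8 kcal/mol too low. For the overall step the calculation has a reaction energy of 2.3 kcal/mol at ωB97M-V/def2-TZVP//B3LYP-D3(BJ)/def2-SVP in the gas phase, in electronic energy, between the minima at the two ends of the path. At this level and between these minima the step is slightly uphill, so the forecast that it would be strongly exothermic does not hold.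

What geometry goes with that climb? Look at the chlorinated side of the bridge. The path opens with a C1-C8 distance of 1.57 Å at the reactant end of the path, and then comes a C1-C8 distance of 2.11 Å at the transition state. The forecast of 2.30 Å for C1-C8 turned out 0.19 Å too long.

Now cross to the bridgehead that carries the hydrogen. Here you meet a C5-C4 distance of 1.57 Å at the reactant end of the path, and then a C5-C4 distance of 2.09 Å at the transition state. The forecast of 2.12 Å for C5-C4 turned out 0.03 Å too long, which counts as a hit.

What motion carries the molecule across? The calculation has a single imaginary frequency of 545i cm-1. C1-C8 makes up 48% of the stretching of the two breaking bonds in the imaginary mode, and C5-C4 makes up 52% of the stretching of the two breaking bonds in the imaginary mode. The path has a single stage, and along the path C1-C8 and C5-C4 change together.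

How far have the bonds come? Charges are IAO charges and bond orders are Wiberg bond orders in the IAO basis, at B3LYP-D3(BJ)/def2-SVP. For the two breaking bonds you read C1-C8 with a bond order of 0.46 at the transition state and C5-C4 with a bond order of 0.48. The bridge itself shows C4-C8 with a bond order of 1.42. In the ring you read C1-C10 with a bond order of 1.18, C1-C2 with a bond order of 1.16 and C10-C11 with a bond order of 1.68. Beside them stand C11-C5 with a bond order of 1.19, C5-C6 with a bond order of 1.18 and C6-C2 with a bond order of 1.57. C1-C8 stands at 52% of its change in bond order, and C5-C4 stands at 50% of its change in bond order. The two breaking bonds have made 51% of their change in bond order on average. As for the look of the saddle point, the blind forecast that the transition state would be early does not hold: this is a central transition state.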